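I start with the drawing. Here is the 4-bromophenyl member: `C[C:4](C)(/[CH:1]=[CH:3]/c1ccc(Br)cc1)[S:5][C:6]#[N:8]>>C[C:4](C)=[CH:1][C@H:3](c1ccc(Br)cc1)[N:8]=[C:6]=[S:5]`. C4 carries two methyl groups and S5. C3 carries the aryl ring. C1 sits between them, with one hydrogen. The chain S5, C6, N8 hangs on C4 and ends in nitrogen.

What must happen? N8-C3 forms. S5-C4 breaks. C4-C1 rises to a double bond. C1-C3 drops to a single bond. C6-S5 rises to a double bond. C6-N8 drops from a triple to a double bond. At the transition state the reacting atoms form a ring of six atoms.

Now I swap one group. The second member is `C[C:4](C)(/[CH:1]=[CH:3]/c1c(F)c(F)c(F)c(F)c1F)[S:5][C:6]#[N:8]`. Pentafluorophenyl stands on C3 where 4-bromophenyl stood. C3 is an atom that gains a bond. The two methyl groups on C4 and the chain S5, C6, N8 are common to both members.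

The forecaster reasoned that the tertiary C4 would give a polarized transition state. It reasoned that the thiocyanate fragment would carry partial negative charge. The allylic carbons would carry partial positive charge, and C3 should share it. The forecaster thought a 4-bromophenyl group would tolerate that charge. It argued that a pentafluorophenyl group would destabilize the charge at C3. It concluded that the 4-bromophenyl member would have the lower barrier. It also guessed a size for the gap.

What follows is electronic energy at ωB97M-V/def2-TZVP on geometries from B3LYP-D3(BJ)/def2-SVP in the gas phase, with each barrier counted from the reactant at its lowest located minimum, wherever nothing else is named. The blind forecast that the 4-bromophenyl member would have the lower barrier holds: the barrier in electronic energy above the reactant at its lowest located minimum at ωB97M-V/def2-TZVP//B3LYP-D3(BJ)/def2-SVP in the gas phase for the pentafluorophenyl member, 24.1 kcal/mol, is higher than that for the 4-bromophenyl member, 22.9 kcal/mol. On the size of the gap, the blind forecast of 2.0 kcal/mol for the gap by which the 4-bromophenyl member would lie below the other, both barriers taken in electronic energy above the reactant at its lowest located minimum at ωB97M-V/def2-TZVP//B3LYP-D3(BJ)/def2-SVP in the gas phase, came out 0.8 kcal/mol too large, which counts as a hit. I write the difference down on its own: the barrier in electronic energy above the reactant at its lowest located minimum at ωB97M-V/def2-TZVP//B3LYP-D3(BJ)/def2-SVP in the gas phase of the 4-bromophenyl member lies 1.2 kcal/mol below that of the pentafluorophenyl member.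

Now each transition state. The change sits on C3, so I ask about N8-C3, and then S5-C4. By bond order is meant the Wiberg bond order in the IAO basis, at B3LYP-D3(BJ)/def2-SVP. I hold the two bonds against each other in one member: at the transition state of the 4-bromophenyl member, N8-C3 is less advanced than S5-C4. I do it again for the other: at the transition state of the pentafluorophenyl member, N8-C3 is less advanced than S5-C4. Next I set the members side by side: the two members are about the same in the mean share of their change in bond order that the two forming and breaking bonds have made, the share of its change in bond order that N8-C3 has made, the share of its change in bond order that S5-C4 has made and the synchronicity, all at the transition state.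

Where on the path do the saddle points stand? The transition state is central in both members.

Where does the step end? The reaction energy in electronic energy between the reactant and the product, each at its lowest located minimum at ωB97M-V/def2-TZVP//B3LYP-D3(BJ)/def2-SVP in the gas phase for the pentafluorophenyl member, -0.8 kcal/mol, and that for the 4-bromophenyl member, -1.7 kcal/mol, are about the same.

One more pair of barriers remains. The barrier in electronic energy above the reactant at its lowest located minimum at B3LYP-D3(BJ)/def2-SVP in the gas phase for the 4-bromophenyl member, 13.8 kcal/mol, is lower than that for the pentafluorophenyl member, 14.9 kcal/mol.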